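Question: how far along its path does the saddle point of this step lie, and where does that place the step among its like? At the reactant end of the path, before any bond has started to change, the molecule is `O=[c:1]1[o:6][c:3](-c2ccc(Cc3ccccc3)o2)[n:8][s:5]1`. It holds a five-membered ring of one oxygen, one sulfur, one nitrogen and two carbons. Reading round the ring by the labels, C1 is bonded to O6 and to S5, O6 to C3, C3 to N8, and N8 to S5. C1 is the carbonyl carbon of the ring: it carries an exocyclic oxygen and no other group. C3 carries the one substituent of the ring, a furan ring joined through a carbon beside the furan oxygen. The other carbon beside the furan oxygen bears a methylene group, and this methylene group bears a phenyl ring. O6, N8 and S5 carry no groups of their own: each is bonded to ring atoms alone.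

The reaction as drawn is `O=[c:1]1[o:6][c:3](-c2ccc(Cc3ccccc3)o2)[n:8][s:5]1>>O=[C:1]=[O:6].c1ccc(Cc2ccc([C:3]#[N+:8][S-:5])o2)cc1`. As drawn, from left to right, this step is a loss of carbon dioxide from a 1,3,4-oxathiazol-2-one to a nitrile sulfide.

Two bonds break, and both are ring bonds: C3-O6 breaks and S5-C1 breaks. Each of them has one of the two ring carbons at one end. No bond forms between atoms that were apart. The ring is cut in two places, and the one reactant molecule comes apart into two product molecules. O6 stays on C1, and S5 stays on N8. One fragment holds C1, its exocyclic oxygen and O6: this is `O=[C:1]=[O:6]`, in which C1-O6 rises to a double bond and C1 has a double bond to each oxygen. The other fragment holds C3, N8 and S5, with the furan substituent still on C3: this is `[S-:5][N+:8]#[C:3]c1ccc(Cc2ccccc2)o1`. In it C3-N8 rises to a triple bond, N8 bears a formal positive charge and S5 a formal negative charge. The furan ring, the methylene group and the phenyl ring stand on the product side as they stand on the reactant side.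

At B3LYP-D3(BJ)/def2-SVP in the gas phase: electronic energies, counted from the minimum at the reactant end of the path; a bond's progress is the share made of its change in Wiberg bond order between the path's two ends. 35.0 kcal/mol is the barrier, +7.9 kcal/mol the reaction energy. The saddle point in numbers: C3-O6 2.04 Å (bond order 0.28) and S5-C1 2.20 Å (bond order 0.52). At the saddle point the two breaking bonds have come 61% of their way on the mean; its class, 44 steps computed alike, has a median of 62%, with eight of ten from 61% to 63%: this step lies at the lower edge of that span, within a point of its end. Up to a reaction energy of +8.6 kcal/mol, their median, these steps make up the less uphill half, with saddle points at a median of 62%; the other half at 62%: within a point of each other: in this class the two halves do not part; this step is of the less uphill half. Over 87 classes computed alike the classes' saddle points lie at a median of 27% in the most downhill third of the classes, by their median reaction energies (-107.9 kcal/mol to -31.5 kcal/mol), of 39% in the middle third and of 51% in the third at the uphill end (-9.5 kcal/mol to +39.7 kcal/mol); this step's class, at +8.6 kcal/mol, stands in the last third; for related steps textbooks know this direction, the more downhill the earlier the saddle point, as the Hammond postulate. In 100 of every 100 steps of this step's class the bond that stands in C3-O6's place is further along at the saddle point than the one in S5-C1's, in 0 the other way round; in 0 the two are level or no call can be made; in this step C3-O6 is the further along. Within one point of the median of this step's class: there lie eight of ten or more of its steps, and so much a next step of the class has to allow for. With the geometries unchanged, a better level, ωB97M-V/def2-TZVP, gives this step a barrier of 42.7 kcal/mol and a reaction energy of +17.6 kcal/mol. At ωB97M-V/def2-TZVP the median reaction energy for this step's class would be about +18 kcal/mol in place of +8.6 kcal/mol.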